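`CO[C@@:4]12[CH:7]=[CH:5][C@@H:6]([O:8][C:10]1=O)[C:2](C(F)(F)F)=[CH:9]2>>CO[c:4]1[cH:7][cH:5][cH:6][c:2](C(F)(F)F)[cH:9]1.O=[C:10]=[O:8]`

`CO[C@@:4]12[CH:7]=[CH:5][C@@H:6]([O:8][C:10]1=O)[C:2](C)=[CH:9]2>>CO[c:4]1[cH:7][cH:5][cH:6][c:2](C)[cH:9]1.O=[C:10]=[O:8]`

The two reactions shown share their class: either one, taken from left to right as drawn, is a retro-Diels-Alder loss of carbon dioxide from the bicyclic adduct of a 2-pyrone and an alkyne.

The trifluoromethyl member carries a trifluoromethyl group on C2, the methyl member a methyl group there, and that is the single change between the two structures. The left-hand side of each is a bridged lactone with C4 and C6 as its bridgeheads, and C4 bears the methoxy group. The bridges between those carbons are the alkene C7-C5, the alkene C9-C2, and the lactone unit, in which the carbonyl carbon C10 is bonded to C4 and O8 is bonded to C6.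

The right-hand side of each member holds two molecules: a benzene ring bearing the methoxy group and the varied group, and carbon dioxide, made up of C10, O8 and the carbonyl oxygen. Two bonds of the left-hand side are gone: C4-C10 breaks and C6-O8 breaks. No pair of atoms that stands apart on the left-hand side is bonded on the right-hand side. O8-C10 rises to a double bond. C4, C7, C5, C6, C2 and C9 make up the benzene ring: C4-C7, C4-C9, C5-C6 and C6-C2, drawn single on the left-hand side, gain double-bond character, and C7-C5 and C9-C2, drawn double there, become ring bonds of the same kind.

The varied group sits on C2, which holds neither broken bond. On the left-hand side C2 is an alkene carbon bonded to C6, so the group stands next to an atom that loses O8, and C9 lies between C2 and C4, the atom that loses C10. On the right-hand side the group stands on the ring carbon C2, next to C6, which carries a hydrogen, with C9 between it and the methoxy-bearing C4.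

The structures of reactants and products were optimised once, in the gas phase, and both media use them; one definition serves both members: right-hand side less left-hand side, taken between the separate, relaxed molecules of the two sides; the reaction energies compared are electronic ones, from the single level B3LYP-D3(BJ)/def2-SVP; which member has the lower, that is the more negative, reaction energy is said only for differences above 1.0 kcal/mol.

The reaction energies in the gas phase are -54.3 kcal/mol (the trifluoromethyl member) and -52.0 kcal/mol (the methyl member), so that the trifluoromethyl member lies 2.3 kcal/mol lower.

In a conductor-like polarizable continuum model of toluene the trifluoromethyl member shows a reaction energy of -53.3 kcal/mol, the methyl member one of -50.8 kcal/mol; the difference comes to 2.5 kcal/mol, and the lower value belongs to the trifluoromethyl member.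

The methyl member's reaction energy less the trifluoromethyl member's equals the energy of an exchange on paper, in which the methyl member's reaction runs forwards and the trifluoromethyl member's backwards.

From the gas phase to the conductor-like model of toluene, +1.0 kcal/mol is the shift of the trifluoromethyl member's reaction energy and +1.2 kcal/mol that of the methyl member's: the difference goes from +2.3 kcal/mol to +2.5 kcal/mol, a change of 0.2 kcal/mol.

From 245 reactions of this class 326 pairs were formed and counted: 0.1 kcal/mol is the median size of a difference's change, 1.6 kcal/mol that of a reaction energy's shift; in eight pairs out of ten the change is 0.3 kcal/mol or less; 247 pairs can be ranked in the gas phase, and in the conductor-like model of toluene the ranking is unchanged in 239, reversed in none and lost, as too close, in 8; this pair is part of that count.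

If a further pair from the class is to be judged, the difference in the conductor-like model of toluene can be put equal to the one in the gas phase, a rule that is off by 0.3 kcal/mol or less eight times out of ten; of the 247 ranked pairs the ranking survives in 239; one reaction energy alone shifts by 1.6 kcal/mol in the median, at least double the 0.1 kcal/mol of a difference; whether the continuum model is right in itself, these counts do not say.

In this pair the difference changes by 0.2 kcal/mol, within the rule's 0.3 kcal/mol; the ranking is the same both times: the trifluoromethyl member lies lower in the gas phase and in the conductor-like model of toluene.

How often such an estimate holds was counted on some computed cases of the class; for further cases it may hold less often.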